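`CN(C)C(=O)[C:3]1=[CH:1][CH:6]=[CH:8][C@@H:7]1[SiH3:2]`

Si2-C8 forms and Si2-C7 breaks in the same step, which carries the silyl group from ring carbon C7 to ring carbon C8. The starting material is `CN(C)C(=O)C1=CC=C[C@@H]1[SiH3]`, with the reacting atoms labelled in `CN(C)C(=O)[C:3]1=[CH:1][CH:6]=[CH:8][C@@H:7]1[SiH3:2]`. It is a ring of five carbons with two carbon-carbon double bonds and one saturated ring carbon. That saturated carbon is C7, which carries the silyl group and one hydrogen. Its two ring neighbours are C3 and C8. C3 carries the dimethylamide group, attached through the carbonyl carbon, and has no hydrogen. C8 carries one hydrogen and no other group. Going on round the ring from C8, we meet C6 and then C1, each with one hydrogen, and C1 closes the ring back to C3.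

The double bonds of the ring have to shift in the same step. C1-C3 drops to a single bond, and C8-C6 drops to a single bond. C7-C3 rises to a double bond, and C6-C1 rises to a double bond.

The product is `CN(C)C(=O)C1=C[C@@H]([SiH3])C=C1`, labelled as `CN(C)C(=O)[C:3]1=[CH:7][C@@H:8]([SiH3:2])[CH:6]=[CH:1]1`. It is again a ring of five carbons with two carbon-carbon double bonds and one saturated ring carbon. The saturated carbon is now C8, which bears the silyl group and its one hydrogen. C7 keeps its hydrogen and is now a doubly bonded ring carbon. The dimethylamide group stays on C3. In the starting material, the silyl-bearing carbon is bonded directly to C3; in the product, C7 lies between the silyl-bearing carbon and C3. C1 and C6 keep their hydrogens, and the two methyl groups on the amide nitrogen and the three hydrogens on silicon stay as drawn. Starting material and product contain the same atoms.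

A card of this reaction's class is counted over 43 reactions that we have computed ourselves, each with a path that joins its two ends; each is, as drawn, a [1,5]-sigmatropic shift of a silyl group around a cyclopentadiene ring; all of them are computed here along the path that moves the silyl group from the saturated ring carbon to the neighbouring ring carbon on the side away from the ring's other group, and start from a 5-(dimethylsilyl)cyclopentadiene with a group at position 1, a 5-silylcyclopentadiene with a group at position 1 or a 5-(trimethylsilyl)cyclopentadiene with a group at position 1. Energies are electronic energies at ωB97M-V/def2-TZVP//B3LYP-D3(BJ)/def2-SVP in the gas phase; a barrier counts from the minimum at the reactant end of the path. The card's barriers have a median of 12.8 kcal/mol; eight of ten lie between 12.3 kcal/mol and 14.3 kcal/mol. As an estimate for a member left out, the median of the others has a mean absolute error of 0.7 kcal/mol; for 91% of the members it lies within two kcal/mol. The card's estimate for this reaction, made without it, comes to 12.8 kcal/mol. The calculation gives a barrier of 12.9 kcal/mol. Among the card's barriers this one lies inside the span that holds eight of ten. The estimate came out 0.1 kcal/mol too low, a miss smaller than the card's mean error of 0.7 kcal/mol. At the saddle point, for Si2-C8 eight of ten of the card's reactions have 2.14 Å to 2.20 Å, the card estimates 2.15 Å, and the calculation gives 2.15 Å; for Si2-C7 eight of ten of the card's reactions have 2.14 Å to 2.19 Å, the card estimates 2.16 Å, and the calculation gives 2.17 Å. The saddle point is central, judged by how far the bond changes have come.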